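Which bonds have to be made and broken here? You read them by their labels in the reaction as drawn: `C=CC[N+:4](=[CH2:9])[O-:8].COC[C:5]#[CH:1]>>C=CC[N:4]1[CH2:9][CH:1]=[C:5](COC)[O:8]1`. As drawn, from left to right, this step is a 1,3-dipolar cycloaddition of a nitrone to an alkyne. Two bonds form, C9-C1 and O8-C5, and neither molecule loses an atom or a group on the way. Take the nitrone, `C=CC[N+:4](=[CH2:9])[O-:8]`, to see where these bonds start. N4 carries a formal positive charge and holds three things: the methylene carbon C9 by a double bond, the oxygen O8 with its formal negative charge by a single bond, and an allyl group by its saturated carbon. What about the double bond of the allyl group? It carries no label and is drawn unchanged on both sides. Now the alkyne, `[CH:1]#[C:5]COC`. Its triple bond runs between C1 and C5. C1 is the terminal carbon and bears one hydrogen, while C5 bears a methoxymethyl group. Which end meets which? As drawn, the methylene carbon C9 joins the terminal carbon C1, and the oxygen O8 joins the substituted carbon C5. The C9-N4 double bond drops to a single bond, and the C1-C5 triple bond becomes a double bond. At the saddle point the reacting atoms form a ring of five atoms. What is new in the product, `C=CC[N:4]1[CH2:9][CH:1]=[C:5](COC)[O:8]1`? It has a five-membered ring of N4, C9, C1, C5 and O8, with a double bond inside it and with nitrogen and oxygen now neutral; C1 keeps its hydrogen, and C5 now bears O8 beside the methoxymethyl group. On geometries from B3LYP-D3(BJ)/def2-SVP throughout: electronic energies in the gas phase, with barriers from the separated molecules. Between B3LYP-D3(BJ)/def2-SVP and B3LYP-D3(BJ)/def2-TZVP this step's barrier moves by +4.4 kcal/mol: from 5.7 kcal/mol to 10.1 kcal/mol. Eight of ten of the 194 steps of its class computed alike show a move between +3.8 kcal/mol and +5.4 kcal/mol, with a median of +4.6 kcal/mol: this step lies inside that span. For a next step of this class computed alike: add the class's median to the barrier at B3LYP-D3(BJ)/def2-SVP and allow for 0.8 kcal/mol: so near the sum came to the barrier at B3LYP-D3(BJ)/def2-TZVP in eight of ten or more of these steps. On this step itself 5.7 kcal/mol with the median added gives 10.3 kcal/mol, 0.2 kcal/mol from the 10.1 kcal/mol at B3LYP-D3(BJ)/def2-TZVP: within that allowance.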